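Which bonds have to be made and which broken, atom by atom, in `c1ccc([C:8]#[N+:6][S-:7])cc1.CCO[C:1]#[CH:2]>>CCO[c:1]1[s:7][n:6][c:8](-c2ccccc2)[cH:2]1`?

As drawn, from left to right, this step is a 1,3-dipolar cycloaddition of a nitrile sulfide to an alkyne.

Two bonds have to be made: C8-C2 and S7-C1. None is drawn as breaking. C8-N6 is a triple bond in the nitrile sulfide and a ring bond in the product, and C2-C1 is a triple bond in the alkyne and a ring bond in the product.

What does each molecule bring to these bonds? The nitrile sulfide is a chain of three atoms, C8, N6 and S7, with a positive formal charge on N6 and a negative one on S7. The alkyne is ethoxyacetylene, with C1 and C2 as its two triply bonded carbons.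

What sits at the reacting atoms? C8 carries a phenyl ring, and S7 has N6 as its sole partner. C1 carries the ethoxy group through its oxygen, and C2 carries one hydrogen.

What does the product look like? A five-membered ring runs through C1, S7, N6, C8 and C2, and it bears no formal charge on N6 or S7.

All barriers rest on electronic energies from B3LYP-D3(BJ)/def2-SVP; a solvent model enters by single points alone, on the geometries optimised in the gas phase; each barrier stands above the separated molecules.

For this step the calculation gives a barrier of 8.1 kcal/mol in the gas phase and of 9.4 kcal/mol in a conductor-like polarizable continuum model of toluene: the change of medium shifts the barrier by +1.3 kcal/mol.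

With 413 steps of this class counted, the same change of medium shifts the barrier by +1.3 kcal/mol in the median, and by +1.0 kcal/mol to +2.0 kcal/mol in eight of ten; this step is one of the counted; it lies within that span.

For a further step that belongs to this class, to get the barrier in the conductor-like model of toluene, add 1.3 kcal/mol to the one in the gas phase; the margin that goes with the estimate is 0.7 kcal/mol (so far does the span reach from its median); the margin speaks of the shift alone and leaves open whether the continuum model is right; with 0.7 kcal/mol of margin on 1.3 kcal/mol, eight cases of ten share the sign of the shift, while its size runs from +1.0 kcal/mol to +2.0 kcal/mol.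

For the step at hand, 8.1 kcal/mol plus 1.3 kcal/mol gives 9.4 kcal/mol, the very value computed in the conductor-like model of toluene, to the tenth; had nothing been added, 1.3 kcal/mol would lie between the two.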